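`Cc1cccc([C:4]#[N+:3][S-:5])c1.Cl[C:6]#[CH:1]>>Cc1cccc(-[c:4]2[n:3][s:5][c:6](Cl)[cH:1]2)c1`

`Cc1cccc([C:4]#[N+:3][S-:5])c1.C[C:6]#[CH:1]>>Cc1cccc(-[c:4]2[n:3][s:5][c:6](C)[cH:1]2)c1`

Taken from left to right as drawn, the one reaction is a 1,3-dipolar cycloaddition of a nitrile sulfide to an alkyne and so is the other.

The single change between the two structures is on C6: the chloro member has a chlorine atom there, the methyl member a methyl group. On the left-hand side of each reaction stand two molecules. One is common to both members, a nitrile sulfide in which C4 bears a methyl-substituted benzene ring and is triple-bonded to N3, and N3 is bonded to S5, with a formal positive charge on N3 and a formal negative charge on S5. The other is an alkyne, C1 and C6 joined by a triple bond, with hydrogen on C1 and the varied group on C6. On the right-hand side of each stands one molecule, a five-membered ring of C4, N3, S5, C6 and C1, free of formal charges. That side has two new bonds, C4-C1 and S5-C6, the same two in both members. None is gone: each atom pair bonded on the left-hand side is bonded on the right-hand side, with C4-N3 and C1-C6 drawn as ring bonds in place of triple bonds. On the left-hand side the varied group stands directly on C6, an atom whose bonds change. On the right-hand side it stands on the same atom, a ring carbon bonded to S5 and C1.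

Both reaction energies are defined alike: the difference between the separate, relaxed molecules of the two sides, with the left-hand side subtracted; structures are not part of the comparison: reactants and products are those of B3LYP-D3(BJ)/def2-SVP, and so are the harmonic frequencies; the four reaction energies are computed at B3LYP-D3(BJ)/def2-SVP for the gas phase; reaction energies are ranked with their signs, the more negative being the lower, and not ranked at 1.0 kcal/mol or less apart; in the free energies the temperature is 298.15 K and each molecule is an ideal gas at 1 atm; where two molecules become one, the free motion of two is traded for vibration in one, and the entropy so lost puts the reaction energy in free energy above the electronic one.

In electronic energy the chloro member shows a reaction energy of -83.7 kcal/mol, the methyl member one of -78.8 kcal/mol, so that the chloro member lies 4.9 kcal/mol lower.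

In free energy, -67.6 kcal/mol is computed as the reaction energy of the chloro member, -62.7 kcal/mol as that of the methyl member: a difference of 4.9 kcal/mol, and the chloro member lies lower.

Subtracting the chloro member's reaction energy from the methyl member's gives the energy of a formal exchange: the methyl member's reaction forwards, the chloro member's backwards.

From electronic energy to free energy, +16.1 kcal/mol is the shift of the chloro member's reaction energy and +16.1 kcal/mol that of the methyl member's: the difference stays at +4.9 kcal/mol, the same to the tenth.

In this class, where 363 pairs of 281 reactions are counted, a reaction energy shifts by 16.9 kcal/mol in the median, a difference by 0.3 kcal/mol (sizes only); eight in ten differences change by 0.8 kcal/mol at most; ranking is possible in electronic energy for 186 pairs: in free energy the ranking comes out the same in 170, opposite in none, too close to call in 16; this pair is part of that count.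

If a further pair from the class is to be judged, take the difference as it stands in electronic energy and use that value in free energy: eight pairs out of ten stay within 0.8 kcal/mol; the lower member stays the lower in 170 of 186 pairs that can be ranked; one reaction energy alone shifts by 16.9 kcal/mol in the median, at least double the 0.3 kcal/mol of a difference; what is measured is the change of the kind of energy, not the error of the harmonic treatment.

The rule holds exactly here: the difference is the same to the tenth at both settings; the chloro member stays the lower member, in electronic energy and in free energy.

How often such an estimate holds was counted on some computed cases of the class; for further cases it may hold less often.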